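`[H]/N=[CH:7]\[C:2](=N\[H])[O:4][CH:1]=O`

The bonds to be made and broken, C1-C7, C2-C7 and C1-O4, stand in this reaction: `[H]/N=[CH:7]\[C:2](=N\[H])[O:4][CH:1]=O>>N=[C:2]=[O:4].[H]/N=[CH:7]\[CH:1]=O`. In this step a carbon-carbon bond forms, a carbon-carbon bond breaks, a carbon-oxygen bond breaks and a carbon-oxygen single bond becomes a double bond; the steps of its class, steps that start from one molecule, taken from two public data sets and computed anew, all share this pattern of bonds between the same elements. For the class it counts which bonds change and which of them share an atom, nothing else in the molecule; no member has more than 10 non-hydrogen atoms. The reactant is a single open chain. C2 has three neighbours: O4 and C7, each by a single bond, and an imine nitrogen by a double bond, with one hydrogen on that nitrogen. C7 bears a hydrogen and a second imine nitrogen, which also carries one hydrogen. O4 bridges C2 and C1, and C1 is the carbon of a formyl group, with its own hydrogen and a doubly bonded oxygen. The reacting atoms thus lie in the chain C7, C2, O4, C1, whose end atoms share no bond in the reactant. C1-C7 forms as the new bond. C2-C7 breaks. C1-O4 breaks. C2-O4 rises to a double bond. At the saddle point, C1, C2, O4 and C7 make up a ring of four atoms. One product is isocyanic acid, in which C2 bears double bonds to nitrogen and to O4. In the other product, C1 bears C7 in place of O4, giving a two-carbon molecule with an imine at one end and an aldehyde at the other. The two barriers told here count from the minimum at the reactant end of the path; in this class one molecule passes through the saddle point; all at B3LYP-D3(BJ)/def2-SVP in the gas phase, the geometries and harmonic frequencies too. To the electronic barrier is added the change in zero-point energy, the energy that a molecule's vibrations keep even at absolute zero. For this step the calculation gives 75.4 kcal/mol in electronic energy and 71.9 kcal/mol with zero-point energy: its correction is -3.5 kcal/mol. 101 steps of the class are counted: their median correction is -3.2 kcal/mol, and four of five run from -4.4 kcal/mol to -2.2 kcal/mol; this step's correction lies inside that range. For a further step of the class: its electronic barrier less 3.2 kcal/mol, margin 1.2 kcal/mol: enough in at least four of five counted steps. 75.4 kcal/mol less 3.2 kcal/mol leaves 72.2 kcal/mol; computed: 71.9 kcal/mol; the gap, 0.3 kcal/mol, lies inside the margin.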